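The bonds to be made and broken can be read from the reaction as drawn: `CCC[C:6](C)=[CH2:2].C[C:8](=[O:1])[O:3][OH:10]>>CCC[C@@:6]1(C)[CH2:2][O:10]1.C[C:8]([OH:1])=[O:3]`. Here `[CH2:2]=[C:6](C)CCC` meets `C[C:8](=[O:1])[O:3][OH:10]`, and the right side holds `CCC[C@@:6]1(C)[CH2:2][O:10]1` and `C[C:8](=[O:3])[OH:1]`. Three bonds form: C2-O10, C6-O10 and H10-O1. Two break: O10-H10 and O10-O3. C2-C6 drops to a single bond. On the peracid side, C8-O1 drops to a single bond and O3-C8 rises to a double bond. O10 is bonded to O3 and H10 on the left of the arrow, and to C2 and C6 on the right, in a ring with both. H10 is bonded to O10 on the left and to O1 on the right. C2 is the methylene end of the double bond, and C6 bears a methyl group and a propyl chain.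

The step drawn here, read from left to right, is an epoxidation of an alkene by a peracid (the Prilezhaev reaction).

Two conventions apply to all that comes next. The bond orders are of Wiberg's kind, in the IAO basis. For the energies, barriers are counted from the complex of the two partners; unless something else is named they are given in electronic energy, in the gas phase, at B3LYP-D3(BJ)/def2-SVP. Where along the path does the transition state lie? The transition state lies at 37% of the stretch of the path in which the bonds change. The atom to look at there is O10, with its bonds to C2, C6, O3 and H10. 37% of the way along the stretch of the path in which the bonds change the electronic energy at B3LYP-D3(BJ)/def2-SVP in the gas phase lies 16.9 kcal/mol above the complex of the two partners; C2-O10 measures 2.05 Å (bond order 0.33), C6-O10 measures 2.17 Å (0.23), H10-O1 measures 1.63 Å (0.15), O10-H10 measures 1.01 Å (0.71), O10-O3 measures 1.84 Å (0.52).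

How high is that saddle point? The calculation finds a barrier of 16.9 kcal/mol in electronic energy above the complex of the two partners at B3LYP-D3(BJ)/def2-SVP in the gas phase. Beside it stands a barrier of 25.9 kcal/mol in electronic energy above the complex of the two partners at ωB97M-V/def2-TZVP//B3LYP-D3(BJ)/def2-SVP in the gas phase.

How far have the forming and breaking bonds come at the transition state? At the transition state the several forming and breaking bonds stand, on average, at 26% of their change in bond order; under 40% counts as early and over 60% as late, so it is early; the per cent of the stretch measures something else, the place on the way. Which has come further at that point, the breaking O10-O3 or the breaking O10-H10? At the transition state, O10-H10 is less advanced than O10-O3. And how do the two new bonds C2-O10 and H10-O1 stand there? C2-O10 is further along than H10-O1 at the transition state.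

Do the bonds change together or one after the other? Along the path C6-O10 lags behind O10-O3, and along the path H10-O1 lags behind C2-O10. For the two bonds on H10, along the path H10-O1 and O10-H10 change together. The path runs in one stage. At what place in the stretch does each bond between O10 and a heavy atom reach the middle of its change? O10-O3 has made half of its change by 40% of the stretch of the path in which the bonds change, C2-O10 has made half of its change by 49% of that stretch, and C6-O10 has made half of its change by 64% of that stretch. And the two bonds on H10? H10-O1 has made half of its change by 84% of that stretch, and O10-H10 has made half of its change by 86% of that stretch.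

The atoms to look at now are H10 and O1, with O10 and O3 beside them. H10 stands on O10 in `C[C:8](=[O:1])[O:3][OH:10]` and on O1 in `C[C:8](=[O:3])[OH:1]`. C2 and C6 are the other pair to watch, each with its bond to O10. 98% of the way along the stretch of the path in which the bonds change the electronic energy at B3LYP-D3(BJ)/def2-SVP in the gas phase lies 28.3 kcal/mol below the complex of the two partners; C2-O10 measures 1.49 Å (bond order 0.92), C6-O10 measures 1.70 Å (0.75), H10-O1 measures 1.03 Å (0.67), O10-H10 measures 1.55 Å (0.19), O10-O3 measures 2.33 Å (0.02).

From the point at 98% of that stretch the energy has 30.2 kcal/mol yet to fall to the minimum at the product end of the path. The step comes out with a reaction energy of -58.5 kcal/mol in electronic energy between the minima at the two ends of the path at B3LYP-D3(BJ)/def2-SVP in the gas phase.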